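Student: How close can somebody come to the transition state of this cycloaddition from the drawings alone?

Let us begin with what the forecaster could see, and what was hidden from it. It had the two molecules, the product, the list of bonds that change, and the name of the method and the medium. It had no energy, no length and no bond order from the calculation. The whole step is `C=CC[N:9]=[N+:3]=[N-:6].C[C:2]1=[CH:7]C1>>C=CC[N:9]1[N:3]=[N:6][C@H:7]2C[C@@:2]12C`. To fix the names: partner A is `C=CC[N:9]=[N+:3]=[N-:6]`, which bears N3, N6 and N9, and partner B is `C[C:2]1=[CH:7]C1`, which bears C2 and C7. From the drawings anyone can read that N9 carries the allyl group and that N6 is the free end of the chain of three nitrogen atoms. C2 carries the methyl group, C7 carries a hydrogen, and both sit in a ring of three carbon atoms. N9-C2 forms and N6-C7 forms, so a new ring closes onto the small one.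

Now the reasoning. The forecaster argued that the double bond inside the three-membered ring would react much more readily than an ordinary one, and it expected a correspondingly easy climb from the complex of the two molecules. The forecaster reasoned that the making of two single bonds and the relief of the small ring would release much energy, so the transition state should come early. To the forecaster the methyl group on C2 was a weak donor and an obstacle, so it expected the bond to C2 to be the longer of the two at the saddle point. The bond from the terminal nitrogen to C7 was expected to be the shorter one.

Next comes the optimised saddle point, where the reacting atoms form a ring of five atoms, and we take the geometry bond by bond. On the side of the methyl group the structure has N9-C2 at 2.26 Å at the transition state. For this contact, the forecast of 2.38 Å for N9-C2 came out 0.12 Å too long, which counts as a hit. At the other end of the ring stands N6-C7 at 2.25 Å. The forecast of 2.12 Å for N6-C7 came out 0.13 Å too short, which counts as a hit. Side by side, N9-C2 at the transition state, 2.26 Å, and N6-C7, 2.25 Å, are about the same.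

How far have the bonds come at this point? A convention is needed for that: charges are IAO charges and bond orders are Wiberg bond orders in the IAO basis, at B3LYP-D3(BJ)/def2-SVP. By that count, N9-C2 stands at 24% of its change in bond order at the transition state, and N6-C7 stands at 26% of its change in bond order. The bond inside the small ring still shows a C2-C7 bond order of 1.59. As to where the saddle point lies on the path, the blind forecast that the transition state would be early holds: the transition state is early.

What does reaching that geometry cost each molecule? Before any energy, the convention: the level is ωB97M-V/def2-TZVP//B3LYP-D3(BJ)/def2-SVP in the gas phase and the energies are given in electronic energy, unless something else is named; a barrier is counted from the complex of the two partners. Split into its parts, the 16.4 kcal/mol of electronic energy to distort partner A, the 6.3 kcal/mol of electronic energy to distort partner B and the electronic interaction energy of -12.7 kcal/mol between them add up to the barrier of 10.0 kcal/mol in electronic energy above the separated molecules at B3LYP-D3(BJ)/def2-SVP in the gas phase. Of the two costs of bending, the electronic distortion energy of partner B at B3LYP-D3(BJ)/def2-SVP in the gas phase, 6.3 kcal/mol, is smaller than that of partner A, 16.4 kcal/mol. Beyond the saddle point the path ends at the fused product, with a reaction energy of -52.3 kcal/mol in electronic energy between the minima at the two ends of the path at ωB97M-V/def2-TZVP//B3LYP-D3(BJ)/def2-SVP in the gas phase.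

That leaves the height of the climb itself, which was your question in its sharpest form. From the complex the calculation finds an 18.6 kcal/mol barrier in electronic energy above the complex of the two partners at ωB97M-V/def2-TZVP//B3LYP-D3(BJ)/def2-SVP in the gas phase. Set against that number, the blind forecast of 12.0 kcal/mol for the barrier in electronic energy above the complex of the two partners at ωB97M-V/def2-TZVP//B3LYP-D3(BJ)/def2-SVP in the gas phase came out 6.6 kcal/mol too low.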